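Notes to self on the ring closure of `Cc1cc[nH]c1N` to `CC1=C[C@H]2N[C@@]12N`. What the forecaster could see: the two structures, the list of bonds that change, the level and the medium. What it could not see: any number from the calculation.

The structures first. In the labelled reaction `C[c:6]1[cH:8][cH:3][nH][c:9]1N>>C[C:6]1=[CH:8][C@H:3]2N[C@@:9]12N` the five-membered ring holds the nitrogen between C3 and C9. C9 bears the amino group and C6 bears the methyl group. The new bond C9-C3 forms across the ring. That leaves a three-membered ring of C3, the nitrogen and C9, fused to a four-membered ring of C6, C8, C3 and C9.

Now the forecast, kept short. The forecaster reasoned that closing this bond would destroy the delocalized stabilization of the five-membered ring. It reasoned that two small rings would have to be built at once, and that this should make the barrier costly. The forecaster thought the amino group on C9 would stabilize that carbon at the transition state, and that this should take something off the barrier. The methyl group on C6 was expected to stay a spectator. The forecaster judged the product to lie well above the reactant in energy, so it expected a transition state resembling the product. With that picture, the C9-C3 contact at the saddle point was expected to be already a developed partial bond.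

On to the calculation, geometry first. The saddle point is characterized by a single imaginary frequency of 497i cm-1, and C3 and C9 form a ring of three atoms there with the ring nitrogen, while the reacting carbons C6, C8, C3 and C9 form the four-membered ring. For the new bond the calculation gives C9-C3 at 1.91 Å at the transition state. On this length: the forecast of 2.02 Å for C9-C3 came out 0.11 Å too long, which counts as a hit. For reference, the calculation gives C9-C3 at 1.48 Å at the product end of the path.

Next question: how far have the bonds come at the saddle point? A convention before the numbers: by bond order is meant the Wiberg bond order in the IAO basis, by charge the IAO charge. The calculation gives C9-C3 with a bond order of 0.46 at the transition state, and C9-C3 stands at 42% of its change in bond order. Around the four-membered ring it gives C9-C6 with a bond order of 0.94, C6-C8 with a bond order of 1.74 and C3-C8 with a bond order of 1.10. As for the course of the path, along the path the bonds change in one stage. On the position of the transition state: the blind forecast that the transition state would be late does not hold: the saddle point is central.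

The two carbons of the new bond also carry charges worth writing down. At the start the calculation gives 0.12 e on C9 at the reactant end of the path and -0.11 e on C3. At the saddle point it gives 0.31 e on C9 at the transition state and -0.30 e on C3.

Finally the energies. The convention: what follows is electronic energy at B3LYP-D3(BJ)/def2-SVP in the gas phase wherever nothing else is named, with each barrier counted from the minimum at the reactant end of the path. For the whole step the calculation gives a reaction energy of 79.6 kcal/mol in electronic energy between the minima at the two ends of the path at B3LYP-D3(BJ)/def2-SVP in the gas phase. For the climb it gives a barrier in electronic energy above the minimum at the reactant end of the path at B3LYP-D3(BJ)/def2-SVP in the gas phase that comes to 98.1 kcal/mol. On the barrier: the blind forecast of 62.0 kcal/mol for the barrier in electronic energy above the minimum at the reactant end of the path at B3LYP-D3(BJ)/def2-SVP in the gas phase came out 36.1 kcal/mol too low.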